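Which bonds have to be made and broken when this nitrile imine meets this aldehyde, and what sits at each reacting atom?

The bonds to be made and broken can all be read off the drawing of the step, `c1ccc([N-:5][N+:2]#[CH:9])cc1.c1coc([CH:4]=[O:6])n1>>c1ccc([N:5]2[N:2]=[CH:9][O:6][C@@H:4]2c2ncco2)cc1`. As drawn, from left to right, this step is a 1,3-dipolar cycloaddition of a nitrile imine to a carbonyl group.

On the left stands the nitrile imine, a chain of three atoms: C9 carries one hydrogen and is triply bonded to N2, and N2 is singly bonded to N5, which carries a phenyl ring. N2 bears the formal positive charge and N5 the formal negative charge. Its partner is an aldehyde: C4 carries one hydrogen, is doubly bonded to O6, and stands on the oxazole carbon that lies between the ring oxygen and the ring nitrogen.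

Two new bonds appear on the right: C9-O6 forms at the carbon end of the chain, and N5-C4 forms at the nitrogen end. No pair of atoms loses its link altogether; the bonds that give way are multiple bonds. O6-C4 drops to a single bond, and C9-N2, triple on the left, is drawn double on the right.

The product is one neutral molecule with a five-membered ring, running N5, N2, C9, O6 and C4. N5 bears the phenyl ring. C4 bears a hydrogen, the oxazole ring, O6 and N5, and it is a stereocentre, drawn as a single configuration.

The geometries come from B3LYP-D3(BJ)/def2-SVP and stay the same at both levels; by reaction energy is meant the difference between the separate, relaxed molecules of the two sides; the comparison is of electronic energies in the gas phase. For this step the calculation gives a reaction energy of -50.1 kcal/mol at B3LYP-D3(BJ)/def2-SVP and of -56.5 kcal/mol at ωB97M-V/def2-TZVP: a shift of -6.4 kcal/mol. Among the 67 steps counted for this class, the median shift is -5.9 kcal/mol and eight of ten fall between -7.6 kcal/mol and -4.9 kcal/mol; this step is among those counted and lies inside that span. As to a further step of the class, take 5.9 kcal/mol off the value at B3LYP-D3(BJ)/def2-SVP, and the result estimates its reaction energy at ωB97M-V/def2-TZVP, usually to within 1.7 kcal/mol, as far as that span reaches from the median; what the margin covers is the shift's spread among the counted steps, not the error of either level. Worked on this step, -50.1 kcal/mol less 5.9 kcal/mol makes -56.0 kcal/mol; the value computed at ωB97M-V/def2-TZVP is -56.5 kcal/mol; 0.5 kcal/mol apart, inside the margin.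

How often such an estimate holds was counted on some computed cases of the class; for further cases it may hold less often.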